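`c1ccc(O[C:9]([CH:6]=[C:2]=[O:8])=[O:10])cc1.[CH2:5]=[O:3]`

As drawn, the group that separates these two cases sits on C9, a carbon flanked by O10 and C6, in the phenoxy member `c1ccc(O[C:9]([CH:6]=[C:2]=[O:8])=[O:10])cc1.[CH2:5]=[O:3]>>c1ccc(O[C:9]2=[CH:6][C:2](=[O:8])[O:3][CH2:5][O:10]2)cc1` and in the trifluoromethyl member `FC(F)(F)[C:9]([CH:6]=[C:2]=[O:8])=[O:10].[CH2:5]=[O:3]>>FC(F)(F)[C:9]1=[CH:6][C:2](=[O:8])[O:3][CH2:5][O:10]1`. Formaldehyde, with C5 and O3, is the same partner in both. On the other side, C6 carries the ketene carbon C2, and C2 carries O8. Two bonds form, O10-C5 and C2-O3, and they tie the formaldehyde unit into the chain that runs from O10 through C9 and C6 to C2. The drawn product ring holds six atoms. C9 takes on no new partner. It stands next to O10, an atom that gains a bond, and next to C6, which is joined to C2. The phenoxy group reaches C9 through its oxygen, the trifluoromethyl group through its carbon.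

The forecaster reasoned that the phenoxy oxygen would donate into the carbonyl at C9 and O10. It argued that this donation would leave the whole conjugated unit less electron-poor. The forecaster thought that the trifluoromethyl group would do the opposite and pull density out of that carbonyl. The forecaster expected C2 to become more electrophilic toward O3 in that member. It assumed that the reactant carbonyl would be destabilized there. The forecaster concluded that the trifluoromethyl member would have the lower barrier. It also put a figure on the gap that should separate the two barriers.

The level is ωB97M-V/def2-TZVP//B3LYP-D3(BJ)/def2-SVP in the gas phase and the energies are given in electronic energy, unless something else is named; a barrier is counted from the separated molecules. On the order of the two members, the blind forecast that the trifluoromethyl member would have the lower barrier holds: the barrier in electronic energy above the separated molecules at ωB97M-V/def2-TZVP//B3LYP-D3(BJ)/def2-SVP in the gas phase for the phenoxy member, 4.4 kcal/mol, is higher than that for the trifluoromethyl member, 2.3 kcal/mol. As for the size of the gap, the blind forecast of 3.0 kcal/mol for the gap by which the trifluoromethyl member would lie below the other, both barriers taken in electronic energy above the separated molecules at ωB97M-V/def2-TZVP//B3LYP-D3(BJ)/def2-SVP in the gas phase, came out 0.9 kcal/mol too large, which counts as a hit. From one member to the other, the barrier in electronic energy above the separated molecules at ωB97M-V/def2-TZVP//B3LYP-D3(BJ)/def2-SVP in the gas phase of the phenoxy member lies 2.1 kcal/mol above that of the trifluoromethyl member.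

Now the transition states themselves. By bond order is meant the Wiberg bond order in the IAO basis, at B3LYP-D3(BJ)/def2-SVP. Along the path, the transition state is early in both members. The bond to inspect next is O10-C5, which closes at the atom beside C9. The share of its change in bond order that O10-C5 has made at the transition state of the trifluoromethyl member, 13%, is smaller than that at the transition state of the phenoxy member, 19%. The other new bond is C2-O3, at the end of the chain that runs from C9 through C6. The share of its change in bond order that C2-O3 has made at the transition state of the trifluoromethyl member, 18%, is smaller than that at the transition state of the phenoxy member, 27%. Taking the two forming bonds as a pair, the mean share of their change in bond order that the two forming bonds have made at the transition state of the phenoxy member, 23%, is larger than that at the transition state of the trifluoromethyl member, 15%. On how evenly they change, the synchronicity at the transition state of the trifluoromethyl member, 0.85, and that at the transition state of the phenoxy member, 0.84, are about the same.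

The step ends in the ring, `O=C1C=C(Oc2ccccc2)OCO1` in one member and `O=C1C=C(C(F)(F)F)OCO1` in the other, and the reaction energy in electronic energy between the separate, relaxed molecules of the two sides at ωB97M-V/def2-TZVP//B3LYP-D3(BJ)/def2-SVP in the gas phase for the trifluoromethyl member, -34.1 kcal/mol, is lower than that for the phenoxy member, -24.9 kcal/mol. Finally, for comparison with the two barriers already given, the barrier in electronic energy above the separated molecules at B3LYP-D3(BJ)/def2-SVP in the gas phase for the phenoxy member, -0.3 kcal/mol, is higher than that for the trifluoromethyl member, -3.1 kcal/mol.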